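The bonds to be made in `CC[N+:5](=[CH2:9])[O-:4].C/[N:2]=[CH:8]/CC(F)(F)F>>CC[N:5]1[CH2:9][C@@H:8](CC(F)(F)F)[N:2](C)[O:4]1` are C9-C8 and O4-N2, and no bond is drawn as broken.

The step drawn here, read from left to right, is a 1,3-dipolar cycloaddition of a nitrone to an imine.

This way round is one of two ways in which these two partners could add; calculation alone does not settle which way such partners take in an experiment.

What are the two molecules? The nitrone `CC[N+:5](=[CH2:9])[O-:4]` has a formal positive charge on N5, which carries the ethyl group, a double bond to the methylene carbon C9 and a single bond to O4. O4 has the formal negative charge. The imine `C/[N:2]=[CH:8]/CC(F)(F)F` has a double bond between N2 and C8. N2 carries a methyl group; C8 carries one hydrogen and a methylene group that ends in the trifluoromethyl group.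

Which atoms meet? The methylene carbon C9 meets the imine carbon C8, and the new bond C9-C8 forms. The oxygen O4 meets the imine nitrogen N2, and the new bond O4-N2 forms. C9-N5 drops to a single bond, and C8-N2 drops to a single bond. At the saddle point the reacting atoms form a ring of five atoms, in the exo arrangement.

What is new in `CC[N:5]1[CH2:9][C@@H:8](CC(F)(F)F)[N:2](C)[O:4]1`? A ring runs through N5, C9, C8, N2 and O4, and the formal charges are gone. C8 now bears C9, and it is a stereocentre, drawn as one configuration. N2 now bears O4.

In the steps of this class two molecules meet at the saddle point; either barrier is a height above the separated molecules; energies, harmonic frequencies and geometries are from B3LYP-D3(BJ)/def2-SVP, each gas ideal, 1 atm, 298.15 K.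

The Gibbs free energy of activation is the electronic barrier plus the changes in zero-point energy and thermal enthalpy, plus the entropy term, which is minus the temperature times the change in entropy.

A correction of +15.0 kcal/mol leads from this step's barrier of 14.2 kcal/mol in electronic energy to 29.2 kcal/mol in free energy.

By itself the entropy term is +14.1 kcal/mol: two molecules that moved freely are one unit at the saddle point, and that motion is now vibration.

The class is counted over 65 steps: their median correction is +15.0 kcal/mol, and four in five of them fall between +14.4 kcal/mol and +15.8 kcal/mol; the step told here lies inside that range.

The electronic barrier of a further step, raised by 15.0 kcal/mol, estimates the barrier in free energy; the margin, 0.8 kcal/mol, was enough for at least four in five counted steps.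

Here: 29.2 kcal/mol by the sum, 29.2 kcal/mol by the calculation: 0.0 kcal/mol apart, inside the margin.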